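Which bonds have to be made and which have to be broken here? Take the reaction as drawn: `Cl[C:2]([CH:3]=[CH2:9])=[CH2:4].CC(C)C(=O)[CH:8]=[CH2:7]>>CC(C)C(=O)[C@H:8]1[CH2:9][CH:3]=[C:2](Cl)[CH2:4][CH2:7]1`. Two new bonds form, C9-C8 and C4-C7. Nothing breaks outright. C9-C3 and C2-C4 each drop to a single bond, C8-C7 drops to a single bond as well, and C3-C2 rises to a double bond. Follow the atoms round and you see C8, C9, C3, C2, C4 and C7 close a ring of six atoms, with the chlorine still on C2 and the carbonyl group still on C8.

As drawn, from left to right, this step is a Diels-Alder reaction.

The transition state in the calculation is endo, with the ketone carbonyl group s-cis to the C8-C7 double bond, and its reacting atoms form a ring of six atoms. Now ask yourself: how high is the barrier? High in which kind of energy, and counted from where? You will see that one saddle point carries several correct numbers. One convention before we start: unless the sentence names something else, read every energy as electronic energy at ωB97M-V/def2-TZVP on geometries from B3LYP-D3(BJ)/def2-SVP in the gas phase and every barrier as measured from the separated molecules. On that footing the step has a barrier that comes to 15.3 kcal/mol above the separated molecules, in electronic energy at ωB97M-V/def2-TZVP//B3LYP-D3(BJ)/def2-SVP in the gas phase.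

Let us walk through the kinds of energy. What happens with zero-point energy included? The calculation arrives at a barrier that comes to 17.1 kcal/mol above the separated molecules, in electronic energy with zero-point energy at ωB97M-V/def2-TZVP//B3LYP-D3(BJ)/def2-SVP in the gas phase.

The enthalpy of activation is the enthalpy difference between the transition state and the starting point, which adds the zero-point, thermal and pressure-volume terms to the electronic energy. For this step you get a barrier that comes to 16.4 kcal/mol above the separated molecules, in enthalpy at ωB97M-V/def2-TZVP//B3LYP-D3(BJ)/def2-SVP in the gas phase.

And free energy? Here you have a barrier that comes to 30.4 kcal/mol above the separated molecules, in free energy (harmonic, 1 atm) at ωB97M-V/def2-TZVP//B3LYP-D3(BJ)/def2-SVP in the gas phase. Treat the low modes after Grimme, and the step shows a barrier that comes to 31.1 kcal/mol above the separated molecules, in free energy (low modes after Grimme, 1 atm) at ωB97M-V/def2-TZVP//B3LYP-D3(BJ)/def2-SVP in the gas phase.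

That leaves the standard state. Go back to harmonic modes and change it, and you read a barrier that comes to 28.5 kcal/mol above the separated molecules, in free energy (harmonic, 1 M) at ωB97M-V/def2-TZVP//B3LYP-D3(BJ)/def2-SVP in the gas phase. The same change with the Grimme treatment leaves you with a barrier that comes to 29.2 kcal/mol above the separated molecules, in free energy (low modes after Grimme, 1 M) at ωB97M-V/def2-TZVP//B3LYP-D3(BJ)/def2-SVP in the gas phase.

Now the starting point of the count. The two partners can form a complex, and that minimum is a zero of its own. Counted from there, the step has a barrier that comes to 16.7 kcal/mol above the complex of the two partners, in electronic energy at ωB97M-V/def2-TZVP//B3LYP-D3(BJ)/def2-SVP in the gas phase. How far apart do the two zeros lie? Counted from the complex of the two partners the barrier in electronic energy at B3LYP-D3(BJ)/def2-SVP in the gas phase is 2.6 kcal/mol higher than counted from the separated molecules. The depth of the complex is no sharp number here: in a double-zeta basis close partners borrow each other's basis functions, and that lowers both the complex and the transition state by a few kcal/mol against the separated molecules.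

Where does the step lead? The path has a reaction energy that comes to -46.4 kcal/mol between the minima at the two ends of the path, in electronic energy at ωB97M-V/def2-TZVP//B3LYP-D3(BJ)/def2-SVP in the gas phase. The geometry method gives a reaction energy that comes to -44.4 kcal/mol between the minima at the two ends of the path, in electronic energy at B3LYP-D3(BJ)/def2-SVP in the gas phase.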